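Start with the drawing, and keep your eye on the reacting atoms: `O=C1CC[N+:7](=[CH2:3])[N-:5]1.NC(=O)[CH:1]=[CH2:2]>>NC(=O)[C@@H:1]1[N:5]2C(=O)CC[N:7]2[CH2:3][CH2:2]1`. What sits on those atoms? You can see that C3 is a bare methylene end, joined by a double bond to the positively charged N7. Next to N7 stands N5, the negatively charged ring nitrogen, which is also bonded to the ring carbonyl carbon. On the alkene, C2 is another bare methylene end, and C1 bears the carbamoyl group. As drawn, from left to right, this step is a 1,3-dipolar cycloaddition of an azomethine imine to an alkene. Partner A is `[CH2:3]=[N+:7]1CCC(=O)[N-:5]1`, which bears C3, N5 and N7, and partner B is `[CH2:2]=[CH:1]C(N)=O`, which bears C1 and C2. Which bonds have to form? Two do: C3-C2 and N5-C1, in the same step. What else must change in the drawing? C3-N7 drops to a single bond, and C2-C1 drops to a single bond.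

What might you foresee from the structures alone? The forecaster reasoned that the carbonyl group should draw density away from C1, and so mistook C1 for the electrophilic end of the alkene, which is in fact the far carbon, C2. It argued that the negative charge should make N5 the nucleophilic end of the dipole. The forecaster concluded that N5-C1 would form ahead of C3-C2 and be the shorter bond at the saddle point. It thought that C3-C2 would lag, since its two atoms should, on that mistaken view of the alkene, be the weaker pair. The forecaster judged that the dipole should be reactive and that the alkene should be activated but not strongly so. It reasoned that a count from the complex would have part of the entropy loss paid already.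

Now go to the saddle point. How long are the forming bonds there? The optimised structure has 2.03 Å for C3-C2 and 2.42 Å for N5-C1 at the transition state. Take the carbon-carbon distance: the forecast of 2.32 Å for C3-C2 was 0.29 Å too long. The forecast of 2.05 Å for N5-C1 was 0.37 Å too short.

How far has each bond come? Bond orders are Wiberg bond orders in the IAO basis and charges are IAO charges, at B3LYP-D3(BJ)/def2-SVP. The bond order of C3-C2 at the transition state, 0.48, is larger than that of N5-C1, 0.23. C3-C2 has made 46% of its change in bond order at the transition state, while N5-C1 has made 22% of its change in bond order. And the sequence? Along the path C3-C2 changes before N5-C1. On that sequence, the blind forecast that N5-C1 would be further along than C3-C2 at the transition state does not hold: C3-C2 is further along than N5-C1 at the transition state. What of the two drawn double bonds? The saddle point has a bond order of 1.32 for C3-N7 at the transition state and a bond order of 1.47 for C2-C1.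

Where does this structure lie between the two ends? The transition state is early, and on average the two forming bonds stand at 34% of their change in bond order at the transition state. Is there an intermediate to look for? The path runs in one stage. Which partner gives electrons on the way up? Partner A has given up 0.06 e of charge at the transition state, and partner B has taken up 0.06 e of charge at the transition state.

Now you can ask how high the climb is. The setting, unless another is named: free energy (low modes after Grimme, 1 atm), B3LYP-D3(BJ)/def2-TZVP//B3LYP-D3(BJ)/def2-SVP, the gas phase, with a barrier measured from the complex of the two partners. The calculation gives a barrier of 14.0 kcal/mol at B3LYP-D3(BJ)/def2-TZVP//B3LYP-D3(BJ)/def2-SVP in the gas phase, in free energy (low modes after Grimme, 1 atm), above the complex of the two partners. The blind forecast of 15.5 kcal/mol for the barrier in free energy (low modes after Grimme, 1 atm) above the complex of the two partners at B3LYP-D3(BJ)/def2-TZVP//B3LYP-D3(BJ)/def2-SVP in the gas phase was 1.5 kcal/mol too high, which counts as a hit. Where does the step end? For the whole step you get a reaction energy of -21.1 kcal/mol at B3LYP-D3(BJ)/def2-TZVP//B3LYP-D3(BJ)/def2-SVP in the gas phase, in free energy (low modes after Grimme, 1 atm), between the minima at the two ends of the path.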